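`c1ccc([N+:6](=[CH2:3])[O-:2])cc1.CC[C:5]#[C:8]C`

Two bonds have to be made on this board, C3-C8 and O2-C5, and we write them into the reaction as drawn: `c1ccc([N+:6](=[CH2:3])[O-:2])cc1.CC[C:5]#[C:8]C>>CC[C:5]1=[C:8](C)[CH2:3][N:6](c2ccccc2)[O:2]1`. As drawn, from left to right, this step is a 1,3-dipolar cycloaddition of a nitrone to an alkyne. Let us read the two partners atom by atom, unhurried, with the labels in view. On the left we have the nitrone. C3 is a methylene end, double-bonded to N6. N6 carries the phenyl ring and a formal positive charge, and O2 is bonded to N6 and carries a formal negative charge. Next to it stands the alkyne, with C5 and C8 at the two ends of the triple bond. C5 bears the ethyl group and C8 bears the methyl group. The labels tell us which end goes where: C3 is joined to C8, and O2 is joined to C5.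

Now the right-hand side. C3-N6 drops to a single bond. C8-C5 is drawn triple on the left and double on the right. The formal charges on N6 and O2 are gone. The product holds a five-membered ring of O2, N6, C3, C8 and C5: C3, N6 and O2 give three of the ring atoms, C5 and C8 give the other two. The phenyl ring stays on N6, the ethyl group on C5 and the methyl group on C8.

We need one convention for the energies: the level is B3LYP-D3(BJ)/def2-SVP in the gas phase, the energies are given in electronic energy and a barrier is counted from the complex of the two partners, unless something else is named. For the bonds, charges are IAO charges and bond orders are Wiberg bond orders in the IAO basis.

We watch two pairs of atoms along the path, C3 with C8 and O2 with C5, and in the calculation the point at 3% of the stretch of the path in which the bonds change has an electronic energy at B3LYP-D3(BJ)/def2-SVP in the gas phase of 8.9 kcal/mol above the complex of the two partners, with 2.67 Å for C3-C8 (bond order 0.06), 2.54 Å for O2-C5 (0.06).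

Where on the stretch does the transition state lie? In the calculation, the transition state comes at 37% of the stretch of the path in which the bonds change. How high is that transition state? The computed climb comes out as a barrier that comes to 15.4 kcal/mol above the complex of the two partners, in electronic energy at B3LYP-D3(BJ)/def2-SVP in the gas phase. Beside it stands a barrier that comes to 18.4 kcal/mol above the complex of the two partners, in electronic energy at ωB97M-V/def2-TZVP//B3LYP-D3(BJ)/def2-SVP in the gas phase. How much of their change in bond order have the two forming bonds made at the transition state? The two forming bonds have made 29% of their change in bond order at the transition state, on average: by that measure (under 40% early, over 60% late) it is early; where it lies on the way, in per cent of the stretch, is another measure. The path runs in one stage.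

Then we read C3-C8 and O2-C5 once more, and the point at 77% of the stretch of the path in which the bonds change has an electronic energy at B3LYP-D3(BJ)/def2-SVP in the gas phase of 11.1 kcal/mol below the complex of the two partners, with 1.64 Å for C3-C8 (bond order 0.89), 1.79 Å for O2-C5 (0.72). The point at 77% of that stretch is not the path's end: its energy stands 32.0 kcal/mol above the minimum at the product end of the path. The step has a -43.1 kcal/mol reaction energy between the minima at the two ends of the path, in electronic energy at B3LYP-D3(BJ)/def2-SVP in the gas phase.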